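Notes to self. Start with the drawing: `O=[N+]([O-])c1ccc(/[CH:7]=[CH:6]\[CH2:4][O:3][CH:5]=[CH2:9])cc1`. A phenyl ring stands on C7, with a nitro group para to that link. C7 is double-bonded to C6, and that double bond is cis as drawn, with the ring and C4 on the same side. C4 is a methylene carbon bonded to O3, and O3 also bears the vinyl group of C5 and C9, with C9 as the methylene end. So the reacting chain reads C7, C6, C4, O3, C5, C9. The aryl ring stands on one end of that chain, and the other end, C9, bears hydrogens alone.

The step as drawn is `O=[N+]([O-])c1ccc(/[CH:7]=[CH:6]\[CH2:4][O:3][CH:5]=[CH2:9])cc1>>O=[N+]([O-])c1ccc([C@@H:7]([CH2:9][CH:5]=[O:3])[CH:6]=[CH2:4])cc1`. C9-C7 forms and O3-C4 breaks. C5-O3 rises to a double bond, C4-C6 rises to a double bond, C9-C5 drops to a single bond and C6-C7 drops to a single bond. What comes out is the aldehyde `[CH2:4]=[CH:6][C@H:7]([CH2:9][CH:5]=[O:3])c1ccc([N+](=O)[O-])cc1`, in which C7 bears the aryl ring, a vinyl group and the chain through C9 to C5.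

Both paths make and break these same bonds, from the same reactant to the same product. At the transition state the reacting atoms form a ring of six atoms. The paths go by the shape of that ring: in the boat path the six atoms lie roughly as in the boat form of cyclohexane, in the chair path roughly as in its chair form.

What would one guess from the structures? The forecaster reasoned that the boat would bring the ends of the changing bonds into an eclipsed arrangement. It reasoned that a group cis on the allyl double bond would be forced pseudo-axial in the chair, and, mistakenly, that the same group could stay pseudo-equatorial in the boat, where it is in fact pseudo-axial too. The forecaster expected that the cis aryl ring would therefore erode the preference for the chair. The forecaster thought that the nitro group would act alike in both paths. The forecaster judged that the eclipsing penalty of the boat would outweigh a single pseudo-axial aryl group. The forecaster expected that the chair path would have the lower barrier, by a reduced gap.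

For the energies, unless the sentence names something else, read every energy as electronic energy at ωB97M-V/def2-TZVP on geometries from B3LYP-D3(BJ)/def2-SVP in the gas phase and every barrier as measured from the reactant at its lowest located minimum. The blind forecast that the chair path would have the lower barrier holds: the barrier in electronic energy above the reactant at its lowest located minimum at ωB97M-V/def2-TZVP//B3LYP-D3(BJ)/def2-SVP in the gas phase on the chair path, 36.4 kcal/mol, is lower than that on the boat path, 41.1 kcal/mol. Turning to the size of the gap, the blind forecast of 3.0 kcal/mol for the gap by which the chair path would lie below the other, both barriers taken in electronic energy above the reactant at its lowest located minimum at ωB97M-V/def2-TZVP//B3LYP-D3(BJ)/def2-SVP in the gas phase, came out 1.7 kcal/mol too small, which counts as a hit.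

The chair path is favoured over the boat path, of the paths computed. In numbers, the barrier in electronic energy above the reactant at its lowest located minimum at ωB97M-V/def2-TZVP//B3LYP-D3(BJ)/def2-SVP in the gas phase of the chair path lies 4.7 kcal/mol below that of the boat path.

Now the transition states themselves, and first a note on the quantities: the bond orders are of Wiberg's kind, in the IAO basis and the charges are IAO charges, at B3LYP-D3(BJ)/def2-SVP. How far along its path does each saddle point lie? The transition state is central in both paths. Which of the two drawn changes has moved on further in each, C9-C7 or O3-C4? O3-C4 is further along than C9-C7 at the boat transition state. Over on the chair side, at the chair transition state, C9-C7 is less advanced than O3-C4. Set side by side, the two paths are about the same in the share of its change in bond order that C9-C7 has made, the share of its change in bond order that O3-C4 has made, the charge on O3, the charge on C4 and the charge on C7, all at the transition state. At the vinyl end of the new bond, the calculation has C9 with a charge of -0.33 e at the boat transition state and C9 with a charge of -0.31 e at the chair transition state.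

Then the end of each path: the reaction energy in electronic energy between the reactant and the product, each at its lowest located minimum at ωB97M-V/def2-TZVP//B3LYP-D3(BJ)/def2-SVP in the gas phase on the boat path, -16.0 kcal/mol, and that on the chair path, -16.0 kcal/mol, are about the same. Also worth keeping: the barrier in electronic energy above the reactant at its lowest located minimum at B3LYP-D3(BJ)/def2-SVP in the gas phase on the chair path, 30.7 kcal/mol, is lower than that on the boat path, 34.2 kcal/mol.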